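`O=C1CC[N+:8](=[CH2:1])[N-:9]1.CC[C:5]#[C:6]C>>CC[C:5]1=[C:6](C)[N:9]2C(=O)CC[N:8]2[CH2:1]1`

`O=C1CC[N+:8](=[CH2:1])[N-:9]1.CS[C:5]#[C:6]C>>CS[C:5]1=[C:6](C)[N:9]2C(=O)CC[N:8]2[CH2:1]1`

Taken from left to right as drawn, each of the two reactions is a 1,3-dipolar cycloaddition of an azomethine imine to an alkyne.

Both reactions start from one and the same azomethine imine, `[CH2:1]=[N+:8]1CCC(=O)[N-:9]1`, a five-membered ring that holds a carbonyl group and two adjacent nitrogens. In it, N8 carries the positive formal charge and a double bond to the methylene carbon C1, and N9 carries the negative formal charge. Its partner in each case is an alkyne with the triple bond C5-C6 and a methyl group on C6: `C[C:6]#[C:5]CC` in the ethyl member, `C[C:6]#[C:5]SC` in the methylthio member. On the right-hand side of each reaction stands one neutral molecule, built of two five-membered rings that share a nitrogen-nitrogen bond. Two new bonds stand there, C1-C5 and N9-C6, and they close a ring through C1, C5, C6, N9 and N8. No drawn bond is gone outright: C1-N8 drops to a single bond, the triple bond C5-C6 is a double bond on the right-hand side, and the formal charges on N8 and N9 are gone. The one group changed is the group on C5: an ethyl group in the ethyl member, and a methylthio group, bound through sulfur, in the methylthio member. On both sides it sits directly on C5, an atom whose bonds change.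

The same structures, those optimised at B3LYP-D3(BJ)/def2-SVP, are used at both levels; a difference of 1.0 kcal/mol or less is too close to call; above that, the lower reaction energy is the more negative or less positive one; only the level changes; the reaction energies stay electronic and in the gas phase; both reaction energies are defined alike: the difference between the separate, relaxed molecules of the two sides, with the left-hand side subtracted.

For the reaction energy at B3LYP-D3(BJ)/def2-SVP the calculation returns -59.8 kcal/mol for the ethyl member and -62.2 kcal/mol for the methylthio member: the methylthio member is lower in reaction energy by 2.4 kcal/mol.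

At ωB97M-V/def2-TZVP the ethyl member shows a reaction energy of -58.1 kcal/mol, the methylthio member one of -60.4 kcal/mol; the methylthio member's reaction energy is the lower of the two, by 2.3 kcal/mol.

On paper, the methylthio member's reaction forwards and the ethyl member's backwards add up to an exchange, whose energy is the methylthio member's reaction energy less the ethyl member's.

Between B3LYP-D3(BJ)/def2-SVP and ωB97M-V/def2-TZVP the shifts in reaction energy are +1.7 kcal/mol for the ethyl member, +1.8 kcal/mol for the methylthio member; the difference reads -2.4 kcal/mol at B3LYP-D3(BJ)/def2-SVP and -2.3 kcal/mol at ωB97M-V/def2-TZVP and so changes by 0.1 kcal/mol.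

From 257 reactions of this class 263 pairs were formed and counted: one reaction energy shifts by 1.8 kcal/mol and a pair's difference by 0.5 kcal/mol (median sizes); in eight pairs out of ten the difference changes by 0.9 kcal/mol at most; 197 pairs can be ranked at B3LYP-D3(BJ)/def2-SVP, and at ωB97M-V/def2-TZVP the ranking is unchanged in 190, reversed in none and lost, as too close, in 7; the pairs counted for the class include this pair.

For a pair of the class that was not counted, take the difference as it stands at B3LYP-D3(BJ)/def2-SVP and use that value at ωB97M-V/def2-TZVP: eight pairs out of ten stay within 0.9 kcal/mol; the lower member stays the lower in 190 of 197 pairs that can be ranked; for a single reaction energy the median shift is 1.8 kcal/mol: at least twice a difference's 0.5 kcal/mol; what is measured is the change of level, not the error of either level.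

For this pair the rule is off by 0.1 kcal/mol, a miss within the 0.9 kcal/mol that covers eight pairs in ten; the methylthio member stays the lower member, at B3LYP-D3(BJ)/def2-SVP and at ωB97M-V/def2-TZVP.

How often such an estimate holds was counted on some computed cases of the class; for further cases it may hold less often.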